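In `C[C:5]([CH3:8])=[CH:9][CH-:10][N+:1]#[C:2]c1ccco1` the nitrile carbon C2 carries a furan ring on one side and is tied to N1 on the other. N1 bears the formal positive charge and its neighbour C10 the formal negative charge. C10 is bonded to C9, a vinyl carbon, and C9 is double-bonded to C5. C5 carries two methyl groups, and one of them, C8, holds the hydrogen H8. The step as drawn is `C/[C:5]([CH3:8])=[CH:9]/[CH-:10][N+:1]#[C:2]c1ccco1>>C[C:5](=[CH2:8])/[CH:9]=[CH:10]\[N:1]=[CH:2]\c1ccco1`.

As drawn, from left to right, this step is a [1,6] shift of hydrogen from a methyl group, cis to the dipole on the far carbon of the vinyl group, to the nitrile carbon of a C-vinyl nitrile ylide, giving a 2-azatriene.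

Reading the two sides against each other, the H8-C2 bond forms and the H8-C8 bond breaks. C8-C5 rises to a double bond, C5-C9 drops to a single bond, C9-C10 rises to a double bond, and N1-C2 drops from a triple to a double bond. N1 stands between C10 and C2 in both structures, the second methyl group stays on C5, and the furan ring stays on C2. How high does the saddle point of this step lie above the reactant? How much energy separates reactant and product? And how far does the barrier differ from level to level?

The saddle point and the minima on both sides were optimised at B3LYP-D3(BJ)/def2-SVP. Four further levels stand on those same geometries as single points. Unless something else is named, barriers are counted from the reactant at its lowest located minimum and given in electronic energy, in the gas phase, at B3LYP-D3(BJ)/def2-SVP. On this footing the calculation gives a barrier that comes to 13.4 kcal/mol above the reactant at its lowest located minimum, in electronic energy at B3LYP-D3(BJ)/def2-SVP in the gas phase. Between the two ends of the step lies a reaction energy of -22.7 kcal/mol between the reactant and the product, each at its lowest located minimum, in electronic energy at B3LYP-D3(BJ)/def2-SVP in the gas phase.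

The next level changes the basis set alone. This single point yields a barrier that comes to 13.7 kcal/mol above the reactant at its lowest located minimum, in electronic energy at B3LYP-D3(BJ)/6-31G(d)//B3LYP-D3(BJ)/def2-SVP in the gas phase. For the two minima it yields a reaction energy of -23.5 kcal/mol between the reactant and the product, each at its lowest located minimum, in electronic energy at B3LYP-D3(BJ)/6-31G(d)//B3LYP-D3(BJ)/def2-SVP in the gas phase. From B3LYP-D3(BJ)/def2-SVP to B3LYP-D3(BJ)/6-31G(d)//B3LYP-D3(BJ)/def2-SVP the barrier, counted from the reactant at its lowest located minimum, moves by 0.3 kcal/mol: the two values count as about the same; both barriers are in electronic energy in the gas phase.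

A different functional comes next, paired with the basis set of that last single point. Here the saddle point stands at a barrier that comes to 15.9 kcal/mol above the reactant at its lowest located minimum, in electronic energy at M06-2X/6-31G(d)//B3LYP-D3(BJ)/def2-SVP in the gas phase. The two ends of the step are separated by a reaction energy of -25.0 kcal/mol between the reactant and the product, each at its lowest located minimum, in electronic energy at M06-2X/6-31G(d)//B3LYP-D3(BJ)/def2-SVP in the gas phase. From B3LYP-D3(BJ)/def2-SVP to M06-2X/6-31G(d)//B3LYP-D3(BJ)/def2-SVP the barrier, counted from the reactant at its lowest located minimum, rises by 2.5 kcal/mol; both barriers are in electronic energy in the gas phase.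

The same functional is then paired with another basis set. That single point places the saddle point at a barrier that comes to 16.7 kcal/mol above the reactant at its lowest located minimum, in electronic energy at M06-2X/6-311+G(d,p)//B3LYP-D3(BJ)/def2-SVP in the gas phase. For reactant and product it yields a reaction energy of -24.9 kcal/mol between the reactant and the product, each at its lowest located minimum, in electronic energy at M06-2X/6-311+G(d,p)//B3LYP-D3(BJ)/def2-SVP in the gas phase. From B3LYP-D3(BJ)/def2-SVP to M06-2X/6-311+G(d,p)//B3LYP-D3(BJ)/def2-SVP the barrier, counted from the reactant at its lowest located minimum, rises by 3.3 kcal/mol; both barriers are in electronic energy in the gas phase.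

A third functional completes the series, with the basis set of the previous level. The saddle point now stands at a barrier that comes to 15.3 kcal/mol above the reactant at its lowest located minimum, in electronic energy at ωB97X-D/6-311+G(d,p)//B3LYP-D3(BJ)/def2-SVP in the gas phase. Reactant and product are separated by a reaction energy of -23.8 kcal/mol between the reactant and the product, each at its lowest located minimum, in electronic energy at ωB97X-D/6-311+G(d,p)//B3LYP-D3(BJ)/def2-SVP in the gas phase. From B3LYP-D3(BJ)/def2-SVP to ωB97X-D/6-311+G(d,p)//B3LYP-D3(BJ)/def2-SVP the barrier, counted from the reactant at its lowest located minimum, rises by 1.9 kcal/mol; both barriers are in electronic energy in the gas phase.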